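`c1ccc([C@H:1]([F:2])[CH2:3][SiH3:5])nc1>>[F:2][SiH3:5].c1ccc([CH:1]=[CH2:3])nc1`

`COC(=O)c1ccc([C@@H:1]([F:2])[CH2:3][SiH3:5])cc1>>COC(=O)c1ccc([CH:1]=[CH2:3])cc1.[F:2][SiH3:5]`

The two reactions shown share their class: either one, taken from left to right as drawn, is a four-centre beta-elimination of a 2-substituted ethylsilane.

The single change between the two structures is the group on C1: a pyridine ring in the 2-pyridyl member, and in the 4-(methoxycarbonyl)phenyl member a benzene ring with a methoxycarbonyl ester group para to C1. The left-hand side of each reaction is one molecule, a two-carbon chain in which C1 bears F2, a hydrogen and the varied group, and the methylene carbon C3 bears a silyl group through Si5. The right-hand side is two molecules: fluorosilane, made up of Si5, F2 and the three hydrogens of the silyl group, and an alkene made up of C1, C3 and the varied group. In both reactions Si5-F2 forms and C3-C1 rises to a double bond. Si5-C3 and C1-F2 break. On both sides the changed group stands on C1, itself an atom whose bonds change. Within that group, the nitrogen of the 2-pyridyl member is bonded to the ring carbon attached to C1, next to that atom; the ester group of the 4-(methoxycarbonyl)phenyl member stands further off, on the ring carbon opposite the one attached to C1.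

In the solvent model no structure is relaxed again: reactants and products stand as optimised in the gas phase; one definition serves both members: right-hand side less left-hand side, taken between the separate, relaxed molecules of the two sides; a difference of 1.0 kcal/mol or less is too close to call; above that, the lower reaction energy is the more negative or less positive one; the level B3LYP-D3(BJ)/def2-SVP and electronic energy are common to the four reaction energies. The 2-pyridyl member has a reaction energy of -7.3 kcal/mol in the gas phase, the 4-(methoxycarbonyl)phenyl member one of -9.7 kcal/mol; the two differ by 2.4 kcal/mol, with the 4-(methoxycarbonyl)phenyl member the lower. In a conductor-like polarizable continuum model of acetonitrile the 2-pyridyl member shows a reaction energy of -8.9 kcal/mol, the 4-(methoxycarbonyl)phenyl member one of -10.2 kcal/mol: a difference of 1.3 kcal/mol, and the 4-(methoxycarbonyl)phenyl member lies lower. The difference, the 4-(methoxycarbonyl)phenyl member's reaction energy less the 2-pyridyl member's, is itself a reaction energy: that of a formal exchange, the 4-(methoxycarbonyl)phenyl member's reaction run forwards and the 2-pyridyl member's run backwards. The 2-pyridyl member's reaction energy shifts by -1.6 kcal/mol between the gas phase and the conductor-like model of acetonitrile; the 4-(methoxycarbonyl)phenyl member's shifts by -0.5 kcal/mol; the difference reads -2.4 kcal/mol in the gas phase and -1.3 kcal/mol in the conductor-like model of acetonitrile and so changes by 1.1 kcal/mol. For 104 pairs from 88 reactions of the class, by size, reaction energies shift by 0.4 kcal/mol in the median and differences change by 0.3 kcal/mol; eight in ten differences change by no more than 0.8 kcal/mol; a lower member is named in the gas phase in 73 pairs; in the conductor-like model of acetonitrile that member stays lower in 71, gives way in none, and the call is too close in 2; this pair was itself counted. Given a further pair from this class, carry the difference in the gas phase over unchanged; eight times out of ten the difference in the conductor-like model of acetonitrile lies within 0.8 kcal/mol of that; the ranking is kept in 71 of 73 ranked pairs; the 0.3 kcal/mol of a difference compares with 0.4 kcal/mol for a reaction energy on its own: larger, though not double; what is measured is the change of medium, not the error of the continuum model. In this pair the difference changes by 1.1 kcal/mol, outside the rule's 0.8 kcal/mol; the 4-(methoxycarbonyl)phenyl member stays the lower member, in the gas phase and in the conductor-like model of acetonitrile.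

How often such an estimate holds was counted on some computed cases of the class; for further cases it may hold less often.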